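Ring methylene groups stand next to the reacting atoms of `C1C[N+:7]([O-:5])=[CH:9]C1`, and two aryl rings sit on the reacting carbon of `Fc1ccc([C:6](c2ccccc2)=[S:3])cc1`; the right side of the drawing is the one molecule `Fc1ccc([C@:6]2(c3ccccc3)[O:5][N:7]3CCC[C@H:9]3[S:3]2)cc1`. The step drawn here, read from left to right, is a 1,3-dipolar cycloaddition of a nitrone to a thiocarbonyl group. The other way round in which these two partners could join is not computed here, so this calculation says nothing on which way round is preferred.

The left-hand partner is a five-membered ring of N7, C9 and three methylene groups. N7 carries the formal plus charge, and O5, bonded to N7, carries the formal minus charge. N7 and C9 share a double bond, and C9 has one hydrogen. The right-hand partner has C6 double-bonded to S3. The two rings on C6 are a plain phenyl ring and a phenyl ring with a fluorine para to C6. The product side holds one molecule with two new bonds: C9-S3 joins the ring carbon to sulfur, and O5-C6 joins the oxygen to the thiocarbonyl carbon. C9-N7 drops to a single bond, and S3-C6 drops to a single bond. A new five-membered ring closes, made up of C6, O5, N7, C9 and S3. It shares N7 and C9 with the original ring, so the product is a fused bicycle. The formal charges on N7 and O5 are gone. The product as drawn has a set configuration at C6 and at C9, two stereocentres that neither partner has.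

Geometries, harmonic frequencies and energies are all computed at B3LYP-D3(BJ)/def2-SVP in the gas phase; throughout this class two molecules become one; each reaction energy is the difference between the separate, relaxed molecules of the two sides: what the product side has, less what the reactant side has; free energies are for ideal gases at 298.15 K, each species at 1 atm. This step's reaction energy is -19.4 kcal/mol in electronic energy and -3.6 kcal/mol in free energy: a correction of +15.8 kcal/mol. The entropy term alone comes to +14.0 kcal/mol: the product is one molecule where two moved and turned freely, and that motion is now vibration; zero-point energy and thermal enthalpy make up the other +1.8 kcal/mol of the correction. Across all classes, over 22,021 computed steps in which two molecules become one (none larger than 28 non-hydrogen atoms), the middle one of the corrections is +18.1 kcal/mol; four in five stay between +16.1 kcal/mol and +19.7 kcal/mol; so a step of no known class is estimated by its electronic reaction energy plus 18.1 kcal/mol, with 2.0 kcal/mol as the margin. The margin is too narrow for some kinds of joining, though, whose correction is only about 15 kcal/mol. For the 40 steps counted in this class alone the correction has a median of +16.9 kcal/mol and spans +15.8 kcal/mol to +17.7 kcal/mol in four cases of five; the step told here stands at the lower end of that range. The finer rule puts the reaction energy in free energy of a further step of the class at its electronic reaction energy plus 16.9 kcal/mol, margin 1.1 kcal/mol (how far that range reaches from its median); a margin here is on the correction alone, not on the reaction energy's own accuracy. On this step, by the count of molecules alone, -19.4 kcal/mol plus 18.1 kcal/mol gives -1.3 kcal/mol, 2.3 kcal/mol from the computed -3.6 kcal/mol: outside the count's margin of 2.0 kcal/mol. Worked with the class's median, -19.4 kcal/mol plus 16.9 kcal/mol comes to -2.5 kcal/mol, 1.1 kcal/mol from the computed -3.6 kcal/mol, inside the class's margin of 1.1 kcal/mol; on this step the class's rule is the closer of the two.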